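I start at the reactant end, with every bond still as drawn. One molecule is the nitroalkene `C[C:6]([N+](=O)[O-])=[CH2:10]`. The other is the peracid `C[C:3](=[O:1])[O:5][OH:8]`. In the alkene, C6 carries a methyl group and the nitro group, and C10 is the methylene end. In the peracid, C3 is double-bonded to O1 and single-bonded to O5. O5 is joined to O8, and O8 holds H8.

Now the products: `C[C@:6]1([N+](=O)[O-])[CH2:10][O:8]1` and `C[C:3]([OH:1])=[O:5]`. O8 ends up in a three-membered ring with C6 and C10. H8 ends up on O1.

I list what has to happen. C10-O8 forms. C6-O8 forms. H8-O1 forms. O8-H8 breaks. O8-O5 breaks. C10-C6 drops to a single bond. C3-O1 drops to a single bond. C3-O5 rises to a double bond.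

My questions are these. Do the two new bonds from O8 to carbon close at one pace? Where does the move of H8 come relative to the break between the two oxygens? Where on the path is the top, and how high is it?

Two conventions before I go on. For the bonds, bond orders are Wiberg bond orders in the IAO basis. For the energies, what follows is electronic energy at B3LYP-D3(BJ)/def2-SVP in the gas phase wherever nothing else is named, with each barrier counted from the complex of the two partners.

I walk toward the top of the path. I look at O8 there, and at its distances to the two carbons, to O5 and to H8. In the calculation, at 41% of the stretch of the path in which the bonds change the electronic energy at B3LYP-D3(BJ)/def2-SVP in the gas phase is 26.6 kcal/mol above the complex of the two partners, with C10-O8 at 1.81 Å (bond order 0.48), C6-O8 at 2.23 Å (0.24), H8-O1 at 1.60 Å (0.17), O8-H8 at 1.03 Å (0.69), O8-O5 at 1.82 Å (0.52). This point is the saddle point, and the transition state lies at 41% of the stretch of the path in which the bonds change. On its character, judged by how far the bond changes have come, the transition state is early.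

The height is next. The path itself has a 26.6 kcal/mol barrier in electronic energy above the complex of the two partners at B3LYP-D3(BJ)/def2-SVP in the gas phase. On the same geometry, the second level gives a 36.3 kcal/mol barrier in electronic energy above the complex of the two partners at ωB97M-V/def2-TZVP//B3LYP-D3(BJ)/def2-SVP in the gas phase.

Now the two bonds to carbon. At the transition state, C6-O8 is less advanced than C10-O8. Over the whole course, along the path C6-O8 lags behind C10-O8.

Then the peroxide bond and the methylene end. Along the path C10-O8 and O8-O5 change together.

What about H8? I ask about its old bond and its new bond as a pair. Along the path H8-O1 and O8-H8 change together. Set against the oxygen-oxygen break, along the path O8-O5 changes before O8-H8. Is there a resting place anywhere between these events? The path runs in one stage.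

I go on to the product end. What I check there is the ring around O8, the place of H8, and the distance between the two oxygens that were once joined. The optimised path shows that at 100% of the stretch of the path in which the bonds change the electronic energy at B3LYP-D3(BJ)/def2-SVP in the gas phase is 31.0 kcal/mol below the complex of the two partners, with C10-O8 at 1.40 Å (bond order 0.95), C6-O8 at 1.57 Å (0.85), H8-O1 at 0.98 Å (0.75), O8-H8 at 1.73 Å (0.10), O8-O5 at 2.40 Å (0.02).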